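Here is the step on the board, and you read it from left to right: `C=[C:9]1[O:1][C:5](=O)[C@@:3]1(C)C(F)(F)F>>C=[C:9]=[C:3](C)C(F)(F)F.O=[C:5]=[O:1]`. Start with what sits on the reacting atoms. C3 carries a methyl group and a trifluoromethyl group, and its other two neighbours are C5 and C9. Those four substituents all differ, and C3 is drawn as a stereocentre. What sits on C5? A carbonyl oxygen, joined by a double bond, and C5 also holds O1 by a single bond. C9 carries a methylene group, also through a double bond, and that group stands outside the ring. O1 bears no further group: its two neighbours are C5 and C9. Now count the ring of the reactant: C3, C5, O1 and C9 close a ring of four atoms.

The step drawn here, read from left to right, is a loss of carbon dioxide from a 4-alkylidene beta-lactone to an allene.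

Now turn to the right-hand side. Which molecules stand there? There are two: the allene `C=[C:9]=[C:3](C)C(F)(F)F` and carbon dioxide, `O=[C:5]=[O:1]`. Where does each ring atom go? C5 and O1 leave in the carbon dioxide, and the carbonyl oxygen of C5 goes with them. C3 and C9 stay in the allene, and the methylene group stays on C9.

Which bonds have to go? Two bonds of the ring break: C3-C5 and O1-C9. Look at what remains of the ring. C3 and C9 are still joined, and C5 and O1 are still joined. C3-C9 rises to a double bond. C5-O1 rises to a double bond as well.

What do the atoms look like on the right? C9 stands between two double bonds, one to the methylene carbon and one to C3, and it is the middle carbon of the allene. C5 stands between two oxygens in the same way, with O1 as one of them. C3 keeps its methyl and trifluoromethyl groups and now has three neighbours, with its stereo mark gone. Those two groups mark one end of the allene, and the two hydrogens of the methylene group mark the other end.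

A bond's progress is the share made of its change in Wiberg bond order from end to end of the path; the energies, electronic, in the gas phase, at B3LYP-D3(BJ)/def2-SVP, count from the minimum at the reactant end of the path. The barrier comes to 48.4 kcal/mol, the reaction energy to -5.4 kcal/mol. At the saddle point C3-C5 measures 1.87 Å (bond order 0.46) and O1-C9 measures 2.07 Å (bond order 0.24). The 60 steps of its class, computed alike, have a median of 61% for how far the two breaking bonds have come at the saddle point, and eight of ten lie between 60% and 63%; here it is 62% on the mean: this step lies at the upper edge of that span, within a point of its end. Of these steps the half with a reaction energy of -3.3 kcal/mol or under has its saddle points at a median of 62%, the other half at 61%: within a point of each other: in this class the two halves do not part; this step is of the more downhill half. Three classes, computed alike and ordered by their median reaction energies, each with that median and, behind it, the median of how far the bonds have come at its saddle points: 30 steps of the kind a gas-phase four-centre addition of a single alcohol molecule across the two carbons of a ketene: -38.7 kcal/mol, 46%; 227 steps of the kind a 1,3-dipolar cycloaddition of an azimine to an alkene: -29.2 kcal/mol, 38%; this step's own class, 60 steps: -3.3 kcal/mol, 61%. Of every 100 steps of this step's class 0 have the bond in C3-C5's place further along at the saddle point, 97 the one in O1-C9's place, and in 3 the two are level or no call can be made; in this step O1-C9 is the further along. On a next step of this step's class allow for 2 points to either side of the class's median: eight of ten or more of its steps lie within that.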